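`CCC[c:5]1[n:2][n:4][n:7](C)[n:8]1`

The question is what exchanging the propyl group on C5 for a 4-nitrophenyl group does to the step in which the ring gives off dinitrogen. Both reactions keep the same ring of five atoms, C5, N2, N4, N7 and N8, with the same methyl group on N7. The propyl member is drawn as `CCC[c:5]1[n:2][n:4][n:7](C)[n:8]1>>CCC[C:5]#[N+:8][N-:7]C.[N:2]#[N:4]`, and the 4-nitrophenyl member as `C[n:7]1[n:4][n:2][c:5](-c2ccc([N+](=O)[O-])cc2)[n:8]1>>C[N-:7][N+:8]#[C:5]c1ccc([N+](=O)[O-])cc1.[N:4]#[N:2]`. In both, C5-N2 and N7-N4 break, and N2 and N4 leave as dinitrogen. An open chain remains that runs from the varied group over C5, N8 and N7 to the methyl group. As drawn, C5-N8 and N4-N2 are triple bonds in the products.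

The one change sits on C5 itself: the varied group is bonded directly to an atom of the breaking bond C5-N2. N7-N4 is separated from C5 by N8 on one side and N2 on the other. Three things are open. How high is the barrier in each member? How far have the two breaking bonds come at the transition state, and what charges sit on the reacting atoms? Where does each step end?

What follows is electronic energy at ωB97M-V/def2-TZVP on geometries from B3LYP-D3(BJ)/def2-SVP in the gas phase wherever nothing else is named, with each barrier counted from the minimum at the reactant end of the path. In the calculation, going from the propyl member to the 4-nitrophenyl member raises the barrier in electronic energy above the minimum at the reactant end of the path at ωB97M-V/def2-TZVP//B3LYP-D3(BJ)/def2-SVP in the gas phase by 1.9 kcal/mol, from 50.7 kcal/mol to 52.6 kcal/mol.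

Now the transition states, starting from the end of the ring that carries the change. Charges are IAO charges and bond orders are Wiberg bond orders in the IAO basis, at B3LYP-D3(BJ)/def2-SVP. The bond to look at next is C5-N2, then N7-N4, then the charges on C5 and N7. As for the place on the path, the transition state is late in both members. Across the two bonds and the two atoms just named, the two members are about the same in the share of its change in bond order that C5-N2 has made, the share of its change in bond order that N7-N4 has made, the charge on C5 and the charge on N7, all at the transition state.

The two atoms of the departing dinitrogen come next. The calculation separates the members at one of them: the charge on N4 at the transition state of the 4-nitrophenyl member, -0.03 e, is more positive than that at the transition state of the propyl member, -0.06 e. The other atom of the pair comes out as N2 with a charge of -0.07 e at the transition state of the propyl member, beside N2 with a charge of -0.05 e at the transition state of the 4-nitrophenyl member.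

The remaining question is where each step ends, with the open chain and dinitrogen as products. The reaction energy in electronic energy between the minima at the two ends of the path at ωB97M-V/def2-TZVP//B3LYP-D3(BJ)/def2-SVP in the gas phase for the propyl member, 25.8 kcal/mol, is lower than that for the 4-nitrophenyl member, 28.6 kcal/mol.

The method used for the geometries gives a second view of the barrier, with a barrier for the propyl member of 43.9 kcal/mol in electronic energy above the minimum at the reactant end of the path at B3LYP-D3(BJ)/def2-SVP in the gas phase. Its counterpart is a barrier for the 4-nitrophenyl member of 44.0 kcal/mol in electronic energy above the minimum at the reactant end of the path at B3LYP-D3(BJ)/def2-SVP in the gas phase.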